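Let us write the step down and read what sits around the reacting atoms: `c1(OC[CH:3]=[CH2:7])[c:8]ccc(-c2cc3c(cc2)nc(nc3NC(C)(C)C)C(F)(F)F)c1>>[c:8]12[C@@H:3](COc1cc(-c1ccc3nc(C(F)(F)F)nc(c3c1)NC(C)(C)C)cc2)[CH2:7]`. C8 is the ring carbon with the unpaired electron, and its ring neighbour carries the ether oxygen. C3 is the inner alkene carbon of the allyl group, bonded to the methylene next to that oxygen, and C7 is the terminal methylene. The far ring system carries a trifluoromethyl group and a tert-butylamino group. One bond forms, C3-C8, and the C7-C3 double bond drops to a single bond. In the product the unpaired electron stands on C7.

The reaction is a five-membered ring closure by an aryl radical onto an allyl group.

The forecaster reasoned that an aryl radical should be very reactive, with its unpaired electron in an in-plane orbital of high s character. It reasoned that a new carbon-carbon sigma bond gained at the cost of an alkene pi bond should make the step strongly exothermic, and it concluded that the transition state should be early. The forecaster expected the main costs to lie in rotating the allyl group into reach and in closing the ring, and it argued that the short oxygen tether should make that approach easy. For the forming bond the forecaster expected a long separation; it thought the ring constraint should pull the two atoms somewhat closer than in an intermolecular addition.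

Now the saddle point. The computed structure shows C3-C8 at 2.30 Å in the transition structure. The forecast of 2.32 Å for C3-C8 was 0.02 Å too long. Turning to the alkene, we find C7-C3 of length 1.32 Å in the path's first minimum, beside a C7-C3 distance of 1.34 Å in the transition structure. For comparison we set down a C3-C8 distance of 1.52 Å at the product end and a C7-C3 distance of 1.48 Å at the product end of the path.

What is the barrier? The zero is the reactant-side minimum, in gas-phase electronic energy. Behind both energies and geometries stands OrbMol v2, a neural network potential. The step needs a 2.9 kcal/mol barrier. The blind forecast of 5.0 kcal/mol for the barrier proved 2.1 kcal/mol too high. And where does the step end? We write down a reaction energy that comes to -33.7 kcal/mol from the first minimum to the last. The path started from one initial conformer. The potential stands in for ωB97M-V/def2-TZVPD.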